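Let us begin at the board with one member, the ethoxycarbonyl one, `CCOC(=O)[C:8]1=[CH:1][C@@H:3](C)[O:9]1`. Read the atoms around the ring in turn. C3 carries a methyl group and a hydrogen, and it is joined to O9 and to C1. C1 carries one hydrogen and is joined by the drawn double bond to C8. C8 is joined to O9 and carries the ethoxycarbonyl group. Each reactant in this series is drawn with a ring of four atoms, one oxygen and three carbons.

What happens to that ring? Here is the whole reaction: `CCOC(=O)[C:8]1=[CH:1][C@@H:3](C)[O:9]1>>CCOC(=O)[C:8](/[CH:1]=[CH:3]/C)=[O:9]`. O9-C3 breaks, and the ring opens to a chain. O9-C8 rises to a double bond, C1-C3 rises to a double bond, and C8-C1 drops to a single bond. You see this in the product, `C/[CH:3]=[CH:1]/[C:8](=[O:9])C(=O)OCC`, where O9 has become a carbonyl oxygen on C8. All twelve members share these same four changes, and the labels C1, C3, C8 and O9 mean the same atoms in each of them.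

What differs, then? Only the group on C8. Notice where that is: C8 is itself a reacting atom, and it bears O9 directly. C3 is bonded to neither the group nor to C8, though C3 and C8 are both joined to C1 and to O9. The group therefore sits right on the ring, across from the carbon that gives up its oxygen.

You can sort the twelve by the atom that each group puts on C8. Four of them attach through a carbonyl carbon. Besides the ethoxycarbonyl member, these are the trifluoroacetyl member, `C[C@H]1C=C(C(=O)C(F)(F)F)O1`, with three fluorines one carbon further out; the formyl member, `C[C@@H]1C=C(C=O)O1`, with a hydrogen on that carbonyl; and the dimethylcarbamoyl member, `C[C@@H]1C=C(C(=O)N(C)C)O1`, with a nitrogen bearing two methyl groups.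

Four more attach through a carbon of a six-membered ring. These are the 4-pyridyl member, `C[C@H:3]1[CH:1]=[C:8](c2ccncc2)[O:9]1`, with its ring nitrogen opposite the point of attachment; the phenyl member, `C[C@@H:3]1[CH:1]=[C:8](c2ccccc2)[O:9]1`; the 4-methoxyphenyl member, `COc1ccc([C:8]2=[CH:1][C@H:3](C)[O:9]2)cc1`, with a methoxy group in that opposite place; and the pentafluorophenyl member, `C[C@H:3]1[CH:1]=[C:8](c2c(F)c(F)c(F)c(F)c2F)[O:9]1`, with five fluorines on the ring. The methoxymethyl member, `COC[C:8]1=[CH:1][C@@H:3](C)[O:9]1`, stands by itself, with a methylene end on C8 and the oxygen one atom out.

The last three put an atom other than carbon on C8. The acetoxy member, `CC(=O)O[C:8]1=[CH:1][C@H:3](C)[O:9]1`, uses oxygen, and C8 then bears two oxygens. The nitro member, `C[C@H]1C=C([N+](=O)[O-])O1`, uses a nitrogen with a formal positive charge. The chloro member, `C[C@@H]1C=C(Cl)O1`, uses chlorine.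

That gives us two questions for today. How high is the barrier in each member? And which other quantity changes from member to member along with it? We need energies for both, and one convention covers them: unless something else is named, an energy here is an electronic energy at ωB97M-V/def2-TZVP on geometries from B3LYP-D3(BJ)/def2-SVP in the gas phase, and a barrier is counted from the reactant at its lowest located minimum.

Let us take the two sides of the reaction to begin with. How do they compare? For the groups attached through a carbonyl carbon, the calculation gives a reaction energy of -22.7 kcal/mol in electronic energy between the separate, relaxed molecules of the two sides at ωB97M-V/def2-TZVP//B3LYP-D3(BJ)/def2-SVP in the gas phase for the ethoxycarbonyl member and a reaction energy of -21.6 kcal/mol in electronic energy between the separate, relaxed molecules of the two sides at ωB97M-V/def2-TZVP//B3LYP-D3(BJ)/def2-SVP in the gas phase for the trifluoroacetyl member. That family goes on with a reaction energy of -23.7 kcal/mol in electronic energy between the separate, relaxed molecules of the two sides at ωB97M-V/def2-TZVP//B3LYP-D3(BJ)/def2-SVP in the gas phase for the formyl member and a reaction energy of -24.3 kcal/mol in electronic energy between the separate, relaxed molecules of the two sides at ωB97M-V/def2-TZVP//B3LYP-D3(BJ)/def2-SVP in the gas phase for the dimethylcarbamoyl member. Now the six-membered rings on C8, where you find a reaction energy of -22.0 kcal/mol in electronic energy between the separate, relaxed molecules of the two sides at ωB97M-V/def2-TZVP//B3LYP-D3(BJ)/def2-SVP in the gas phase for the 4-pyridyl member and a reaction energy of -22.7 kcal/mol in electronic energy between the separate, relaxed molecules of the two sides at ωB97M-V/def2-TZVP//B3LYP-D3(BJ)/def2-SVP in the gas phase for the phenyl member. Two rings remain, with a reaction energy of -23.4 kcal/mol in electronic energy between the separate, relaxed molecules of the two sides at ωB97M-V/def2-TZVP//B3LYP-D3(BJ)/def2-SVP in the gas phase for the 4-methoxyphenyl member and a reaction energy of -21.8 kcal/mol in electronic energy between the separate, relaxed molecules of the two sides at ωB97M-V/def2-TZVP//B3LYP-D3(BJ)/def2-SVP in the gas phase for the pentafluorophenyl member. The methylene end on C8 comes with a reaction energy of -25.6 kcal/mol in electronic energy between the separate, relaxed molecules of the two sides at ωB97M-V/def2-TZVP//B3LYP-D3(BJ)/def2-SVP in the gas phase for the methoxymethyl member. Moving to the atoms other than carbon, the computed values are a reaction energy of -31.8 kcal/mol in electronic energy between the separate, relaxed molecules of the two sides at ωB97M-V/def2-TZVP//B3LYP-D3(BJ)/def2-SVP in the gas phase for the acetoxy member and a reaction energy of -30.5 kcal/mol in electronic energy between the separate, relaxed molecules of the two sides at ωB97M-V/def2-TZVP//B3LYP-D3(BJ)/def2-SVP in the gas phase for the nitro member. Chlorine on C8 completes the set, with a reaction energy of -33.7 kcal/mol in electronic energy between the separate, relaxed molecules of the two sides at ωB97M-V/def2-TZVP//B3LYP-D3(BJ)/def2-SVP in the gas phase for the chloro member.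

Write those twelve values down the side of your page. Can a line be drawn against them? Across the series the barrier in electronic energy above the reactant at its lowest located minimum at ωB97M-V/def2-TZVP//B3LYP-D3(BJ)/def2-SVP in the gas phase goes up as the reaction energy in electronic energy between the separate, relaxed molecules of the two sides at ωB97M-V/def2-TZVP//B3LYP-D3(BJ)/def2-SVP in the gas phase goes up. A line through the 12 members gives the barrier in electronic energy above the reactant at its lowest located minimum at ωB97M-V/def2-TZVP//B3LYP-D3(BJ)/def2-SVP in the gas phase a slope of 0.4 kcal/mol per kcal/mol against the reaction energy in electronic energy between the separate, relaxed molecules of the two sides at ωB97M-V/def2-TZVP//B3LYP-D3(BJ)/def2-SVP in the gas phase, with r squared 0.94 and a scatter of 0.4 kcal/mol.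

How would you test such a line? Take one member away, draw the line through the other eleven alone, and see where the missing member lands. We do this with the chloro member. A line against the reaction energy in electronic energy between the separate, relaxed molecules of the two sides at ωB97M-V/def2-TZVP//B3LYP-D3(BJ)/def2-SVP in the gas phase that was fitted without the chloro member puts the barrier in electronic energy above the reactant at its lowest located minimum at ωB97M-V/def2-TZVP//B3LYP-D3(BJ)/def2-SVP in the gas phase of that member at 21.2 kcal/mol, which came out 1.1 kcal/mol too low.

Now the barriers themselves. The lowest barriers in electronic energy above the reactant at its lowest located minimum at ωB97M-V/def2-TZVP//B3LYP-D3(BJ)/def2-SVP in the gas phase in the series are about the same: 21.8 kcal/mol for the acetoxy member, 22.3 kcal/mol for the chloro member and 22.7 kcal/mol for the nitro member. Look back at the drawings: those three are the members with oxygen, chlorine and nitrogen on C8.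

What about the family attached through a carbonyl carbon? Within it, the barrier in electronic energy above the reactant at its lowest located minimum at ωB97M-V/def2-TZVP//B3LYP-D3(BJ)/def2-SVP in the gas phase for the ethoxycarbonyl member, 26.5 kcal/mol, and that for the trifluoroacetyl member, 26.3 kcal/mol, are about the same. In the other pair of that family, the barrier in electronic energy above the reactant at its lowest located minimum at ωB97M-V/def2-TZVP//B3LYP-D3(BJ)/def2-SVP in the gas phase for the formyl member, 25.7 kcal/mol, and that for the dimethylcarbamoyl member, 25.3 kcal/mol, are about the same. Turning to two of the six-membered rings, the barrier in electronic energy above the reactant at its lowest located minimum at ωB97M-V/def2-TZVP//B3LYP-D3(BJ)/def2-SVP in the gas phase for the 4-pyridyl member, 25.8 kcal/mol, and that for the phenyl member, 25.5 kcal/mol, are about the same. Now set a substituted ring beside the methylene end: the barrier in electronic energy above the reactant at its lowest located minimum at ωB97M-V/def2-TZVP//B3LYP-D3(BJ)/def2-SVP in the gas phase for the 4-methoxyphenyl member, 25.2 kcal/mol, and that for the methoxymethyl member, 24.4 kcal/mol, are about the same. The ring with five fluorines comes out with a barrier of 26.1 kcal/mol in electronic energy above the reactant at its lowest located minimum at ωB97M-V/def2-TZVP//B3LYP-D3(BJ)/def2-SVP in the gas phase for the pentafluorophenyl member. Across all twelve members you have a range of 4.7 kcal/mol between the lowest and the highest value of the barrier in electronic energy above the reactant at its lowest located minimum at ωB97M-V/def2-TZVP//B3LYP-D3(BJ)/def2-SVP in the gas phase in the series.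

Does the reaction energy go along with the barrier here?

Among the twelve members, in every pair that differs in both, the lower barrier in electronic energy above the reactant at its lowest located minimum at ωB97M-V/def2-TZVP//B3LYP-D3(BJ)/def2-SVP in the gas phase goes with the lower reaction energy between the separate, relaxed molecules of the two sides; in one further pair the barrier differs though the reaction energy does not.

Now turn to the bond that breaks. By bond order is meant the Wiberg bond order in the IAO basis, at B3LYP-D3(BJ)/def2-SVP. How far has O9-C3 come at the saddle point? O9-C3 has made 50% of its change in bond order at the transition state of the nitro member, and O9-C3 has made 45% of its change in bond order at the transition state of the 4-methoxyphenyl member. Back at our starting structure, O9-C3 has made 46% of its change in bond order at the transition state of the ethoxycarbonyl member. And where does the transition state stand along the path? The transition state is central in all twelve members.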